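Notes to self on the addition of `C[C:2]([NH2:8])=O` to `C[C:1](C)=[CH:4]O`, giving `CC(=O)C(O)C(C)(C)N`. On seeing the structures, the forecaster thought of a sigma bond adding over a double bond through a small ring of reacting atoms, and it reasoned that such an arrangement should be electronically unfavourable. From that alone a very high barrier was expected. The forecaster argued that further costs would come on top. It thought that the amide carbon-nitrogen bond would give up its special stabilisation when stretched. It reasoned that the two methyl groups on the receiving carbon should get in the nitrogen's way. It judged that an amino group should be a poor leaving group when nothing assists it. The forecaster also argued that the regiochemistry would be the mismatched one, so that the barrier should stay high: positive charge was expected to build on the tertiary carbon, where the forecaster thought the methyl groups could help but the oxygen lone pair could not. On geometry, the forecaster pictured the amide bond as substantially stretched, and it expected the amino group to bridge toward the tertiary carbon at a long distance. With a very high barrier on a reaction thought to be close to thermoneutral, the forecaster concluded that the transition state should be central.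

What the drawings themselves say, for my own bookkeeping. C2 is the carbonyl carbon of the amide and N8 its amino nitrogen. C4 is the enol carbon that bears the hydroxyl group, and C1 bears the two methyl groups. C2-C4 forms, N8-C1 forms, C2-N8 breaks, and C1-C4 drops to a single bond. The reacting atoms C2, N8, C1 and C4 make a ring of four at the transition state, and the product side is one molecule.

The RGD1 data set reports no path followed from this saddle point at a DFT level; it assigned the saddle point to this reaction with a trained classifier. The saddle point and the energies are the set's: electronic energies at B3LYP-D3/TZVP in the gas phase, each side as the set optimised it, each molecule on its own. Ours, at B3LYP-D3(BJ)/def2-SVP on the set's geometries, are the bond orders (Wiberg, IAO basis) and the IAO charges.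

Geometry of the ring comes next in these notes. The new carbon-carbon contact appears as C2-C4 measuring 1.79 Å at the transition state. For the nitrogen's new contact the optimised structure has N8-C1 measuring 2.14 Å. On that distance, the forecast of 2.20 Å for N8-C1 is 0.06 Å longer than the calculated value and counts as a hit. The amide bond is found as C2-N8 measuring 1.55 Å. The forecast of 1.95 Å for C2-N8 is 0.40 Å longer than the calculated value.

Now how much each bond has changed, by bond order: C2-C4 stands at 65% of its change in bond order, and N8-C1 stands at 31% of its change in bond order. For the breaking bond, C2-N8 stands at 31% of its change in bond order. On average the three forming and breaking bonds stand at 42% of their change in bond order. As to where the saddle point sits: the blind forecast that the transition state would be central holds: this is a central transition state.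

Energies close the notes. The two sides differ by a -3.9 kcal/mol reaction energy. For the back reaction there is a reverse barrier of 50.9 kcal/mol above the product. The forward direction has a 46.9 kcal/mol barrier above the separate reactants. Set against this number, the blind forecast of 80.0 kcal/mol for the barrier lies 33.1 kcal/mol over the calculated value.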